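In the step `C([C@@]1(O[C@H](C[C@@H]1O)n1c2c(c[n:5]cn2)nc1)CO)#C.C[CH2:4][Br:3]>>n1c2c(n(c1)[C@H]1C[C@H](O)[C@](C#C)(O1)CO)nc[n+:5](c2)[CH2:4]C.[Br-:3]`, how large is the barrier, and what do the two reacting bonds look like at the saddle point? The drawing shows a substitution of halide by the ring nitrogen of a pyridine-type ring. Two bonds change: N5-C4 forms and C4-Br3 breaks. The substrate is built on a fused heteroarene, a five-membered ring joined to a six-membered ring. A nitrogen of the five-membered ring carries a five-membered oxygen ring, which bears ethynyl, hydroxymethyl and hydroxyl groups. What sits next to the reacting atoms? N5 stands between two ring carbons, each with one hydrogen, and carries no substituent of its own. C4 is the methylene carbon of the bromoethane, bonded to a methyl group, two hydrogens and Br3. In the product, N5 bears the ethyl group and a formal positive charge, and bromine stands apart as bromide.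

The yardsticks for the two bonds are C4-Br3 measuring 1.96 Å at the path's start and N5-C4 measuring 1.49 Å at the path's product end. How far apart do the three reacting atoms stand at the saddle point? The optimised structure shows lengths of 1.93 Å for N5-C4 and 2.56 Å for C4-Br3 in the transition structure. How close to a straight line do N5, C4 and Br3 lie? The calculation yields N5-C4-Br3 at 163° at the transition state. How much bonding do these distances carry? Here Wiberg bond orders and charges are from GFN2-xTB. The two reacting bonds appear with N5-C4 with a bond order of 0.39 at the transition state and C4-Br3 with a bond order of 0.47. Which partner gives electrons, and which receives them? In the calculation, the substrate has given up charge at the saddle point, and the bromoethane has taken up charge at the transition state.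

What remains is the energy of this arrangement. A neural network potential named OrbMol v2 produced energies and coordinates. The measure is gas-phase free energy (298 K, 1 atm, low modes after Grimme), from the two partners' complex, unless said otherwise. For this step the computed result is a barrier of 34.7 kcal/mol. One initial conformer underlies the barrier. The potential mimics ωB97M-V/def2-TZVPD.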